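In `FC(F)(F)[C:8]([CH2:1][CH2:7][CH:4]=[CH2:6])=[CH2:2]` a chain of six carbons carries a double bond at each end, and the only substituent on the reacting framework is the trifluoromethyl group on C8. C8 is joined to the methylene end C2 by a double bond and to the saturated carbon C1 by a single one. The other alkene, C4 with its methylene end C6, is reached through C7. The trifluoromethyl group therefore stands next to C1 and C2 and on neither of them.

As drawn, C6-C2 forms and C7-C1 breaks. C4-C7 and C1-C8 each rise to a double bond, and C6-C4 and C8-C2 each drop to a single bond. The reacting atoms form a ring of six atoms at the transition state, and its shape is a chair. The product `C=CCCC(=C)C(F)(F)F` is the same compound as the reactant, with the trifluoromethyl group still on C8.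

From that identity the forecaster reasoned that the two sides should lie at the same energy. For the barrier the forecaster reasoned from the unsubstituted six-carbon system and asked what the group on C8 would change. It reasoned that C8 takes no part in the sigma bond that forms or in the one that breaks. The forecaster thought that a substituent at this position would stabilise the partial radical or allylic character developing there, although the trifluoromethyl group would offer no conjugation. A barrier slightly under that of the parent was therefore expected.

A convention is needed for what comes next: energies are given in electronic energy at ωB97M-V/def2-TZVP//B3LYP-D3(BJ)/def2-SVP in the gas phase, unless something else is named, and a barrier is counted from the reactant at its lowest located minimum. On the balance between the two sides, the blind forecast of 0.0 kcal/mol for the reaction energy in electronic energy between the separate, relaxed molecules of the two sides at ωB97M-V/def2-TZVP//B3LYP-D3(BJ)/def2-SVP in the gas phase came out exactly right, which counts as a hit. For the saddle point the calculation gives a barrier of 34.2 kcal/mol in electronic energy above the reactant at its lowest located minimum at ωB97M-V/def2-TZVP//B3LYP-D3(BJ)/def2-SVP in the gas phase. On this height, the blind forecast of 32.0 kcal/mol for the barrier in electronic energy above the reactant at its lowest located minimum at ωB97M-V/def2-TZVP//B3LYP-D3(BJ)/def2-SVP in the gas phase came out 2.2 kcal/mol too low.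

The starting point of the count comes next. Counted along the path, the calculation gives a barrier of 34.2 kcal/mol in electronic energy above the minimum at the reactant end of the path at ωB97M-V/def2-TZVP//B3LYP-D3(BJ)/def2-SVP in the gas phase.

The level of theory can also be varied, and on this one geometry the barrier in electronic energy above the reactant at its lowest located minimum in the gas phase comes to 29.8 kcal/mol at B3LYP-D3(BJ)/def2-SVP, 28.8 kcal/mol at PBE0-D3(BJ)/def2-TZVP, 33.2 kcal/mol at ωB97X-D/6-311+G(d,p), 33.3 kcal/mol at ωB97X-D/def2-SVP and 34.2 kcal/mol at ωB97M-V/def2-TZVP. Against the level of the geometry itself, going from B3LYP-D3(BJ)/def2-SVP to PBE0-D3(BJ)/def2-TZVP//B3LYP-D3(BJ)/def2-SVP, in electronic energy in the gas phase, moves the barrier by 1.0 kcal/mol, which counts as about the same. With another functional in the same basis, going from B3LYP-D3(BJ)/def2-SVP to ωB97X-D/def2-SVP//B3LYP-D3(BJ)/def2-SVP, in electronic energy in the gas phase, raises the barrier by 3.5 kcal/mol. In the remaining comparison, going from B3LYP-D3(BJ)/def2-SVP to ωB97X-D/6-311+G(d,p)//B3LYP-D3(BJ)/def2-SVP, in electronic energy in the gas phase, raises the barrier by 3.4 kcal/mol.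

The medium comes last, in two continuum models for each of two solvents. For toluene, going from the gas phase to a conductor-like polarizable continuum model of toluene at B3LYP-D3(BJ)/def2-SVP, in electronic energy, moves the barrier by 0.2 kcal/mol, which counts as about the same, while going from the gas phase to the SMD (solvation model based on density) continuum model of toluene at B3LYP-D3(BJ)/def2-SVP, in electronic energy, lowers the barrier by 1.1 kcal/mol. For acetonitrile, going from the gas phase to a conductor-like polarizable continuum model of acetonitrile at B3LYP-D3(BJ)/def2-SVP, in electronic energy, moves the barrier by 0.4 kcal/mol, which counts as about the same, while going from the gas phase to the SMD (solvation model based on density) continuum model of acetonitrile at B3LYP-D3(BJ)/def2-SVP, in electronic energy, lowers the barrier by 1.3 kcal/mol.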